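`CC(=O)O[C@H:9]1[CH:1]=[C:5](C)[O:7]1`

Begin with the groups in this reaction, an acetoxy group on the ring carbon C9 and a methyl group on the ring carbon C5: `CC(=O)O[C@H:9]1[CH:1]=[C:5](C)[O:7]1>>CC(=O)O/[CH:9]=[CH:1]/[C:5](C)=[O:7]`. The step drawn here, read from left to right, is a four-electron ring opening of a 2H-oxete.

What does the reactant contain? Its ring has four atoms: C9, C1, C5 and O7 in sequence, with O7 bonded back to C9. C9 is the saturated ring carbon. It carries one hydrogen and the acetoxy group, attached through that group's single-bonded oxygen, and it is the one stereocentre in the drawing. C1 carries one hydrogen. C5 carries the methyl group. The ring double bond lies between C1 and C5, and O7 is the ring oxygen, bonded to both C5 and C9. So C9 and C5 each have the same two ring neighbours, C1 and O7.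

Which bonds change? Four of them, all between ring atoms. O7-C9 breaks. O7-C5 rises to a double bond. C1-C9 rises to a double bond. C5-C1 drops to a single bond. No pair of atoms that was unbonded in the reactant becomes bonded. The acetoxy group and the methyl group have none of their own bonds on this list.

What do you have at the end? An open chain. C5 is now a ketone carbon with O7 as its carbonyl oxygen, and C1 and C9 share the new carbon-carbon double bond, with the acetoxy group on C9 and the acetyl group on C1 drawn trans. C9 is a stereocentre no longer.

In this class one molecule passes through the saddle point; level, geometries and harmonic frequencies: B3LYP-D3(BJ)/def2-SVP; an ideal gas, 298.15 K, 1 atm; barriers count from the reactant at its lowest located minimum. Added here are the changes in zero-point energy and thermal enthalpy and the entropy term, which is minus the temperature times the change in entropy. In electronic energy 17.2 kcal/mol, in free energy 15.9 kcal/mol: this reaction's correction comes to -1.3 kcal/mol. In the 212 reactions counted for this class the median correction is -1.9 kcal/mol, four in five from -2.6 kcal/mol to -1.0 kcal/mol; here it lies inside that range. For a further reaction of the class: its electronic barrier less 1.9 kcal/mol, margin 0.9 kcal/mol: enough in at least four of five counted reactions. Here: 17.2 kcal/mol less 1.9 kcal/mol leaves 15.3 kcal/mol, against 15.9 kcal/mol computed: 0.6 kcal/mol apart, inside the margin.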